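The forecaster thought that no metal would be present to lower the barrier of this step: `[nH]1c(=O)n(ccc1=O)[C@@H]1O[C@@H]([C@H]([C@H]1O)[C:7]#[CH:4])CO.[N-:5]=[N+:8]=[N:2]C1CCCCC1>>[n:2]1(C2CCCCC2)[n:8][n:5][c:7]([cH:4]1)[C@@H]1[C@@H](CO)O[C@@H](n2c([nH]c(cc2)=O)=O)[C@@H]1O`. In kind, the step is a cycloaddition of an azide to a terminal alkyne that gives the 1,4-triazole. In the substrate, C7 is bonded to C4 by a triple bond, C4 carries the terminal hydrogen, and C7 is attached to a carbon of the sugar ring. That ring also bears a hydroxyl group, a hydroxymethyl group and the uracil ring. In the cyclohexyl azide, N2 bears the cyclohexyl ring, N8 is the central nitrogen and N5 is the terminal one. The new bond C4-N2 forms, and so does the new bond C7-N5. The product carries a five-membered triazole ring. In the product, C7 bears the sugar ring and N2 bears the cyclohexyl ring.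

The forecaster judged the alkyne to be unactivated, with a weak inductive pull from the nearby hydroxyl group and ring oxygen. It reasoned that the barrier would come mainly from bending the azide and the alkyne out of linearity. The forecaster assumed that contact between the azide and the hydroxyl group or the uracil ring might stabilise the reactants. It reasoned that this contact would be partly lost at the transition state, and that the barrier would rise slightly above that of simple alkyl azides with simple alkynes. The forecaster expected an asymmetric transition state. It reasoned that N2 would have the larger coefficient in the azide's high-lying filled orbital and would attack the terminal carbon C4. It expected C4-N2 to be the shorter of the forming bonds. C7 should be shielded by the neighbouring sugar ring and its substituents, so C7-N5 should be the longer. It judged that the cyclohexyl group on N2 would not reverse this asymmetry, since C4 would carry only hydrogen.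

The origin of both geometries and energies is a neural network potential named OrbMol v2. The potential approximates ωB97M-V with def2-TZVPD. Energies and geometries both carry a correction from a small network taught on similar steps at the potential's target DFT level. From here on, barriers are counted from the two partners' complex, as gas-phase electronic energy. The height of the step is the first question. The calculation shows an activation barrier of 27.5 kcal/mol. The blind forecast of 24.0 kcal/mol for the barrier turned out 3.5 kcal/mol too low. Across the whole step there is a reaction energy that comes to -70.8 kcal/mol, between the minima at either end. A single arrangement and conformer of the partners was followed, and a lower one may exist.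

GFN2-xTB provided both the charges and the Wiberg bond orders. The new contacts show C4-N2 with a bond order of 0.24 at the transition state and C7-N5 with a bond order of 0.25. The alkyne unit has C4-C7 with a bond order of 2.59. The azide chain has N2-N8 with a bond order of 1.50 and N8-N5 with a bond order of 2.04. Between the two molecules, the substrate has given up electron density at the transition state, and the cyclohexyl azide has taken up electron density at the transition state.

Distances remain. In the product, the new ring bonds appear as C4-N2 measuring 1.35 Å at the path's end and C7-N5 measuring 1.36 Å at the product end of the path. The saddle point itself has a C4-N2 distance of 2.15 Å at the saddle. The forecast of 2.05 Å for C4-N2 was 0.10 Å too short. On the azide's terminal side, the same structure shows C7-N5 measuring 2.18 Å at the saddle. The forecast of 2.22 Å for C7-N5 was 0.04 Å too long. A hydrogen bond that is not drawn joins a hydroxyl hydrogen to N5 at the end.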